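Which bonds change in the step `CC[C@@H]1C[N:7]([Si:4](C)(C)C)[C:8]1=[O:2]>>CC[C@@H]1C[N:7]=[C:8]1[O:2][Si:4](C)(C)C`, and what barrier belongs to it?

The step drawn here, read from left to right, is a 1,3-shift of a silyl group from nitrogen to oxygen.

Si4-O2 has to be made and Si4-N7 has to be broken. In the same step N7-C8 rises to a double bond and C8-O2 drops to a single bond.

The reactant is a neutral four-membered lactam, and no atom in it is drawn with a formal charge. Its ring consists of N7, the carbonyl carbon C8, a methylene carbon and a stereogenic carbon. The methylene carbon is bonded to N7 and the stereogenic carbon is bonded to C8, and these two carbons are bonded to each other. The stereogenic carbon bears an ethyl group and one hydrogen.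

N7 has three bonds, to C8, to the methylene carbon and to Si4, and it bears no hydrogen. Si4 bears three methyl groups besides N7, which makes the group on nitrogen a trimethylsilyl group. C8 is bonded to N7, to the stereogenic carbon and, by a double bond, to O2. O2 has no other partner in the reactant.

The ethyl group, the methylene carbon and the three methyl groups stand on no bond that changes, and the stereogenic carbon is drawn with the same configuration on both sides.

The product keeps the four-membered ring, which now contains a carbon-nitrogen double bond. C8 bears the trimethylsilyl group through O2, and N7 bears no silicon.

Barriers from the reactant at its lowest located minimum, in electronic energy, in the gas phase, on geometries optimised at B3LYP-D3(BJ)/def2-SVP.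

At M06-2X/def2-TZVP this step's barrier is 36.6 kcal/mol, at ωB97M-V/def2-TZVP 35.0 kcal/mol: a move by -1.6 kcal/mol.

Among the 92 steps of its class computed alike the median move is -1.3 kcal/mol; between -1.7 kcal/mol and -0.8 kcal/mol lie eight of ten: this step lies inside that span.

Add the class's median to a barrier at M06-2X/def2-TZVP: in eight of ten or more of these steps the sum lay within 0.5 kcal/mol of the barrier at ωB97M-V/def2-TZVP; on a next step of the class allow for as much.

For this step the sum is 35.3 kcal/mol and the barrier at ωB97M-V/def2-TZVP 35.0 kcal/mol: 0.3 kcal/mol apart, within the allowance; without the median added the miss is 1.6 kcal/mol; this step is itself among the 92 steps counted.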